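The two partners are drawn in `C=CC[N+:9](=[CH2:6])[O-:4].Fc1ccc([C:5]#[CH:8])cc1>>C=CC[N:9]1[CH2:6][C:5](c2ccc(F)cc2)=[CH:8][O:4]1`. N9 carries an allyl group and stands between the methylene end C6 and O4. N9 bears the formal positive charge and O4 the formal negative one. On the other partner, C5 carries the fluorophenyl ring, and C8 is the terminal alkyne carbon with its hydrogen. Reading across the arrow, C6-C5 forms, O4-C8 forms, C5-C8 drops from a triple to a double bond, and C6-N9 drops to a single bond. N9, C6, C5, C8 and O4 make up a ring of five atoms in the product.

The step drawn here, read from left to right, is a 1,3-dipolar cycloaddition of a nitrone to an alkyne.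

The forecaster reasoned that a linear unit must bend on the way to the saddle point. That should keep the barrier from being low. The forecaster argued that two pi bonds become two sigma bonds, and it expected a strong release of energy. It also expected the new ring and the weak nitrogen-oxygen single bond to give some of that back.

Now for the height of the climb. The setting, unless another is named: electronic energy, ωB97M-V/def2-TZVP//B3LYP-D3(BJ)/def2-SVP, the gas phase, with a barrier measured from the separated molecules. The calculation gives a barrier that comes to 12.9 kcal/mol in electronic energy above the separated molecules at ωB97M-V/def2-TZVP//B3LYP-D3(BJ)/def2-SVP in the gas phase. The blind forecast of 14.0 kcal/mol for the barrier in electronic energy above the separated molecules at ωB97M-V/def2-TZVP//B3LYP-D3(BJ)/def2-SVP in the gas phase lies 1.1 kcal/mol over the calculated value and counts as a hit.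

Zero-point energy comes in next, and the step shows a barrier that comes to 14.1 kcal/mol in electronic energy with zero-point energy above the separated molecules at ωB97M-V/def2-TZVP//B3LYP-D3(BJ)/def2-SVP in the gas phase. The enthalpy of activation is the heat content of the saddle point minus that of the separated molecules, with vibrations and thermal motion included. On that footing the step has a barrier that comes to 13.6 kcal/mol in enthalpy above the separated molecules at ωB97M-V/def2-TZVP//B3LYP-D3(BJ)/def2-SVP in the gas phase. The harmonic treatment of free energy brings a barrier that comes to 26.1 kcal/mol in free energy (harmonic, 1 atm) above the separated molecules at ωB97M-V/def2-TZVP//B3LYP-D3(BJ)/def2-SVP in the gas phase. Handling the low modes after Grimme brings a barrier that comes to 27.3 kcal/mol in free energy (low modes after Grimme, 1 atm) above the separated molecules at ωB97M-V/def2-TZVP//B3LYP-D3(BJ)/def2-SVP in the gas phase. The standard state is the remaining choice. With the other standard state, the harmonic treatment has a barrier that comes to 24.2 kcal/mol in free energy (harmonic, 1 M) above the separated molecules at ωB97M-V/def2-TZVP//B3LYP-D3(BJ)/def2-SVP in the gas phase, and the Grimme treatment has a barrier that comes to 25.4 kcal/mol in free energy (low modes after Grimme, 1 M) above the separated molecules at ωB97M-V/def2-TZVP//B3LYP-D3(BJ)/def2-SVP in the gas phase.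

Now the functional and basis set. Level after level on the same structures (the saddle point and the minima on both sides, from B3LYP-D3(BJ)/def2-SVP), the barrier in electronic energy above the separated molecules in the gas phase reads 8.3 kcal/mol at B3LYP-D3(BJ)/def2-SVP, 14.0 kcal/mol at M06-2X/def2-TZVP, 13.4 kcal/mol at ωB97X-D/6-311+G(d,p), 10.6 kcal/mol at ωB97X-D/def2-SVP and 12.9 kcal/mol at ωB97M-V/def2-TZVP. Taking them pair by pair, with B3LYP-D3(BJ)/def2-SVP as the reference, M06-2X/def2-TZVP//B3LYP-D3(BJ)/def2-SVP gives a barrier, counted from the separated molecules, that is 5.7 kcal/mol higher, in electronic energy in the gas phase. Next, with B3LYP-D3(BJ)/def2-SVP as the reference, ωB97X-D/6-311+G(d,p)//B3LYP-D3(BJ)/def2-SVP gives a barrier, counted from the separated molecules, that is 5.1 kcal/mol higher, in electronic energy in the gas phase. Then, with B3LYP-D3(BJ)/def2-SVP as the reference, ωB97X-D/def2-SVP//B3LYP-D3(BJ)/def2-SVP gives a barrier, counted from the separated molecules, that is 2.3 kcal/mol higher, in electronic energy in the gas phase.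

The continuum models come last. Going from the gas phase to a conductor-like polarizable continuum model of toluene at B3LYP-D3(BJ)/def2-SVP, in electronic energy, raises the barrier, counted from the separated molecules, by 1.8 kcal/mol, and going from the gas phase to the SMD (solvation model based on density) continuum model of toluene at B3LYP-D3(BJ)/def2-SVP, in electronic energy, raises the barrier, counted from the separated molecules, by 1.5 kcal/mol. Then, going from the gas phase to a conductor-like polarizable continuum model of acetonitrile at B3LYP-D3(BJ)/def2-SVP, in electronic energy, raises the barrier, counted from the separated molecules, by 3.4 kcal/mol, and going from the gas phase to the SMD (solvation model based on density) continuum model of acetonitrile at B3LYP-D3(BJ)/def2-SVP, in electronic energy, raises the barrier, counted from the separated molecules, by 2.6 kcal/mol.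

That leaves where the step leads. The path ends with a reaction energy of -43.9 kcal/mol in electronic energy between the minima at the two ends of the path at B3LYP-D3(BJ)/def2-SVP in the gas phase. The calculation also has a reaction energy of -45.5 kcal/mol in electronic energy between the minima at the two ends of the path at ωB97M-V/def2-TZVP//B3LYP-D3(BJ)/def2-SVP in the gas phase. The step shows a reaction energy of -50.5 kcal/mol in electronic energy between the separate, relaxed molecules of the two sides at ωB97M-V/def2-TZVP//B3LYP-D3(BJ)/def2-SVP in the gas phase. The blind forecast of -40.0 kcal/mol for the reaction energy in electronic energy between the separate, relaxed molecules of the two sides at ωB97M-V/def2-TZVP//B3LYP-D3(BJ)/def2-SVP in the gas phase lies 10.5 kcal/mol over the calculated value.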